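`C1[N:8]=[CH:6]O[CH2:4]1`

Let us begin with the bonds. C4-H4 breaks and N8-H4 forms: one hydrogen leaves the ring carbon next to oxygen and ends up on the ring nitrogen. Here is the whole step as we draw it: `C1[N:8]=[CH:6]O[CH2:4]1>>C1[NH:8][CH:6]=[O+][CH-:4]1`.

The starting ring `[CH:6]1=[N:8]C[CH2:4]O1` has five members, with N8 doubly bonded to C6 and C6 singly bonded to the ring oxygen. In the drawn product `[CH:6]1=[O+][CH-:4]C[NH:8]1` the hydrogen sits on N8. N8-C6 drops to a single bond. The double bond now runs from C6 to oxygen, which carries a formal positive charge, and C4, having given up H4, carries a formal negative charge. So we go from a neutral closed-shell drawing to one with separated formal charges, and no atom enters or leaves the ring.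

The saddle point and the minima on both sides of it are optimised at B3LYP-D3(BJ)/def2-SVP, and every other level we bring in is a single point on those structures.

What do we want to know? How high does the hydrogen have to be carried on its way from C4 to N8? How does that height read at each of the levels we have? And what does the dispersion term do to it?

We need a convention for the energies: what follows is electronic energy at B3LYP-D3(BJ)/def2-SVP in the gas phase wherever nothing else is named, with each barrier counted from the minimum at the reactant end of the path.

Now to the height of the saddle point itself. Across our levels, the barrier in electronic energy above the minimum at the reactant end of the path in the gas phase, always with the saddle point and the minima on both sides as optimised at B3LYP-D3(BJ)/def2-SVP, comes to 81.8 kcal/mol at B3LYP-D3(BJ)/def2-SVP, 82.0 kcal/mol at B3LYP/def2-SVP and 84.4 kcal/mol at M06-2X/def2-TZVP.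

The reaction energies get a moment of their own. At the level of the geometries we find a 59.4 kcal/mol reaction energy in electronic energy between the minima at the two ends of the path at B3LYP-D3(BJ)/def2-SVP in the gas phase. With the dispersion term left off, the two end points are separated by a 59.4 kcal/mol reaction energy in electronic energy between the minima at the two ends of the path at B3LYP/def2-SVP//B3LYP-D3(BJ)/def2-SVP in the gas phase. The third level yields a 65.2 kcal/mol reaction energy in electronic energy between the minima at the two ends of the path at M06-2X/def2-TZVP//B3LYP-D3(BJ)/def2-SVP in the gas phase.

Then the shifts, in the same order of levels. For the dispersion term, at B3LYP-D3(BJ)/def2-SVP, in electronic energy, the D3(BJ) dispersion term moves the barrier, counted from the minimum at the reactant end of the path, by 0.2 kcal/mol, which counts as about the same. As for the third level, going from B3LYP-D3(BJ)/def2-SVP to M06-2X/def2-TZVP//B3LYP-D3(BJ)/def2-SVP, in electronic energy in the gas phase, raises the barrier, counted from the minimum at the reactant end of the path, by 2.6 kcal/mol.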